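On seeing `Brc1ccc([CH2:3][OH:6])cc1.C[N:4]=[CH2:2]>>Brc1ccc([CH:3]=[O:6])cc1.C[NH:4][CH3:2]`, the forecaster reasoned that the alcohol would pass two hydrogens to the imine in one cyclic arrangement. It thought that H3 would travel from C3 to C2 while H6 would move from O6 to N4, and it reasoned that no charged intermediate would intervene.

As drawn, from left to right, this step is an uncatalysed transfer of two hydrogens from an alcohol to an imine. Partner A is `[OH:6][CH2:3]c1ccc(Br)cc1`, which bears C3, O6, H6 and H3, and partner B is `[CH2:2]=[N:4]C`, which bears C2 and N4. Read from the drawing alone, H3-C3 and O6-H6 break, H3-C2 and H6-N4 form, C3-O6 rises to a double bond and C2-N4 drops to a single bond. The ring on C3 carries a bromine atom in the para position, and N4 bears a methyl group.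

The aryl ring on C3 should help to a modest degree, and the forecaster expected the same of the unsubstituted carbon C2 and the methyl group on N4. The forecaster argued that a neutral, uncatalysed transfer would still have to lengthen two strong bonds at once. From that the forecaster inferred a single figure for the barrier. The forecaster judged the passage of H3 to be the electronically demanding part. It expected H3-C2 to be still elongated at the transition state, and it guessed a length for that bond. The passage of H6 was expected to trail a little, because the forecaster thought N4 would turn strongly basic only once H3 had arrived. It expected O6-H6 to be stretched but unbroken, and it guessed a length for that bond as well. The forecaster judged the step to be close to thermoneutral or mildly exothermic, so it reasoned that the transition state should be central.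

The calculation locates a saddle point with a single imaginary frequency of 1163i cm-1, and the path has a single stage. Next come the shares of the motion. O6-H6 makes up 36% of the stretching of the four forming and breaking bonds in the imaginary mode, and H3-C2 makes up 23% of the stretching of the four forming and breaking bonds in the imaginary mode. H6-N4 makes up 22% of the stretching of the four forming and breaking bonds in the imaginary mode, and H3-C3 makes up 19% of the stretching of the four forming and breaking bonds in the imaginary mode.

The geometry comes next, starting with the bonds around H3. The bond to C3 appears as H3-C3 measuring 1.11 Å at the reactant end of the path and H3-C3 measuring 1.27 Å at the transition state. C2 ends up bound to H3 with H3-C2 measuring 1.12 Å at the product end of the path, against H3-C2 measuring 1.54 Å at the transition state. The forecast of 1.45 Å for H3-C2 was 0.09 Å too short, which counts as a hit.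

Around H6 the same two views apply. N4 ends up bound to H6 with H6-N4 measuring 1.02 Å at the product end of the path, against H6-N4 measuring 1.17 Å at the transition state. O6 starts out bound to H6 with O6-H6 measuring 0.98 Å at the reactant end of the path, and the stretched bond appears as O6-H6 measuring 1.32 Å at the transition state. The forecast of 1.20 Å for O6-H6 was 0.12 Å too short.

The energy of this arrangement is the next matter. The setting, unless another is named: electronic energy, ωB97M-V/def2-TZVP//B3LYP-D3(BJ)/def2-SVP, the gas phase, with a barrier measured from the complex of the two partners. Level after level on the same structures (the saddle point and the minima on both sides, from B3LYP-D3(BJ)/def2-SVP), the barrier in electronic energy above the complex of the two partners in the gas phase reads 29.4 kcal/mol at B3LYP-D3(BJ)/def2-SVP, 30.7 kcal/mol at B3LYP-D3(BJ)/6-31G(d), 31.4 kcal/mol at B3LYP-D3(BJ)/def2-TZVP, 28.8 kcal/mol at PBE0-D3(BJ)/def2-TZVP and 36.8 kcal/mol at ωB97M-V/def2-TZVP. The blind forecast of 32.0 kcal/mol for the barrier in electronic energy above the complex of the two partners at ωB97M-V/def2-TZVP//B3LYP-D3(BJ)/def2-SVP in the gas phase was 4.8 kcal/mol too low.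

What reaching this structure costs each partner stands in the distortion energies: the electronic distortion energy of partner B at B3LYP-D3(BJ)/def2-SVP in the gas phase, 8.1 kcal/mol, is smaller than that of partner A, 54.6 kcal/mol. Against that cost stands an electronic interaction energy of -47.1 kcal/mol between the two distorted partners at the transition state at B3LYP-D3(BJ)/def2-SVP in the gas phase. The step as a whole comes with a -3.6 kcal/mol reaction energy at ωB97M-V/def2-TZVP//B3LYP-D3(BJ)/def2-SVP in the gas phase, in electronic energy, between the minima at the two ends of the path.

The frontier orbitals of the two molecules offer one further view. The gap from the HOMO of partner A to the LUMO of partner B at B3LYP-D3(BJ)/def2-SVP, 6.4 eV, and the gap from the HOMO of partner B to the LUMO of partner A at B3LYP-D3(BJ)/def2-SVP, 6.2 eV, are about the same.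

The electrons and the bond orders remain to be examined. By bond order is meant the Wiberg bond order in the IAO basis, by charge the IAO charge, at B3LYP-D3(BJ)/def2-SVP. Across the two partners, partner A has taken up 0.03 e of charge at the transition state, and partner B has given up 0.03 e of charge at the transition state. On the carbon that gives up H3, the path runs from a charge of -0.03 e on C3 at the reactant end of the path to a charge of 0.07 e on C3 at the transition state. At the nitrogen that receives H6, it runs from a charge of -0.21 e on N4 at the reactant end of the path to a charge of -0.27 e on N4 at the transition state.

How far has each bond travelled? The bond order of H6-N4 at the transition state, 0.57, is larger than that of H3-C2, 0.32, and the bond order of O6-H6 at the transition state, 0.32, is smaller than that of H3-C3, 0.60. Between the heavy atoms stand C3-O6 with a bond order of 1.27 at the transition state and C2-N4 with a bond order of 1.47. Measured against the whole change, H3-C2 stands at 34% of its change in bond order, and H3-C3 stands at 36% of its change in bond order. For the two bonds around H6, H6-N4 stands at 58% of its change in bond order, and O6-H6 stands at 59% of its change in bond order. The forecast that the passage of H6 would trail does not hold: H6 is further along than H3. On average the four forming and breaking bonds stand at 47% of their change in bond order. The blind forecast that the transition state would be central holds: the saddle point is central.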